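`CCOC(=O)[C:4](=[CH2:3])/[CH:5]=[CH:7]\[CH3:8]`

I need H8-C3 made and H8-C8 broken in `CCOC(=O)[C:4](=[CH2:3])/[CH:5]=[CH:7]\[CH3:8]>>CCOC(=O)/[C:4]([CH3:3])=[CH:5]/[CH:7]=[CH2:8]`. The step drawn here, read from left to right, is a [1,5]-sigmatropic hydrogen shift.

I read the chain atom by atom. C8 is the methyl carbon and carries H8. C3 is the methylene end. C4 bears the ester group. The chain runs C3, C4, C5, C7, C8, with double bonds at C4-C3 and C7-C5. So the double bonds must shift along the chain. C4-C3 drops to a single bond. C7-C5 drops to a single bond. C5-C4 rises to a double bond. C8-C7 rises to a double bond. On the product side, C3 is a methyl carbon on C4, and C8 is a methylene end.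

Now I set my questions. How high is the saddle point? From which zero do I count it? What happens to the number when the geometries stay put and the level changes?

The height comes first, and I need a convention for it. Barriers are counted from the reactant at its lowest located minimum; unless something else is named they are given in electronic energy, in the gas phase, at ωB97M-V/def2-TZVP//B3LYP-D3(BJ)/def2-SVP. The saddle point carries a 35.6 kcal/mol barrier in electronic energy above the reactant at its lowest located minimum at ωB97M-V/def2-TZVP//B3LYP-D3(BJ)/def2-SVP in the gas phase.

Now the zero. Two starting points stand open to me. One is the lowest minimum of the reactant. The other is the minimum where the path itself begins. The second zero gives the step a 35.6 kcal/mol barrier in electronic energy above the minimum at the reactant end of the path at ωB97M-V/def2-TZVP//B3LYP-D3(BJ)/def2-SVP in the gas phase.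

Next I keep the geometries and change the level. The barrier in electronic energy above the reactant at its lowest located minimum in the gas phase, always with the saddle point and the minima on both sides as optimised at B3LYP-D3(BJ)/def2-SVP, comes to 31.1 kcal/mol at B3LYP-D3(BJ)/def2-SVP, 34.9 kcal/mol at M06-2X/6-31G(d), 30.1 kcal/mol at PBE0-D3(BJ)/def2-TZVP, 33.8 kcal/mol at ωB97X-D/def2-SVP and 35.6 kcal/mol at ωB97M-V/def2-TZVP. Then I hold the levels up to the one that made the geometries. In electronic energy in the gas phase, the change from B3LYP-D3(BJ)/def2-SVP to M06-2X/6-31G(d)//B3LYP-D3(BJ)/def2-SVP raises the barrier, counted from the reactant at its lowest located minimum, by 3.8 kcal/mol. With the same yardstick, in electronic energy in the gas phase, the change from B3LYP-D3(BJ)/def2-SVP to ωB97X-D/def2-SVP//B3LYP-D3(BJ)/def2-SVP raises the barrier, counted from the reactant at its lowest located minimum, by 2.7 kcal/mol.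

My last question is where the step leads. The calculation finds a reaction energy in electronic energy between the minima at the two ends of the path at B3LYP-D3(BJ)/def2-SVP in the gas phase that comes to -1.9 kcal/mol. The step shows a reaction energy in electronic energy between the minima at the two ends of the path at ωB97M-V/def2-TZVP//B3LYP-D3(BJ)/def2-SVP in the gas phase that comes to -0.9 kcal/mol.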